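The question: which bonds change in the step `C[Si](C)(C)C[C:1]1=[CH:9][C:4](=O)[C@H:5]1C#N>>C[Si](C)(C)C/[C:1]([CH:9]=[C:4]=O)=[CH:5]\C#N`, and how high is its barrier?

C4-C5 has to break, and it is the one bond lost. No new bond forms between atoms that were apart: C1-C5 rises to a double bond, C4-C9 rises to a double bond, and C9-C1 drops to a single bond. The reactant is a four-membered carbon ring with a ketone in it. Going round it, C1 bears the trimethylsilylmethyl group and is double-bonded to C9; C9 bears one hydrogen; C4 bears the carbonyl oxygen; C5 bears one hydrogen and the cyano group and is joined back to C1. Breaking C4-C5 leaves an open chain, so the product has no ring. Along that chain the atoms run C5, C1, C9, C4 and then the oxygen. C4 stands between C9 and the oxygen with a double bond to each, which makes the end of the chain a ketene. With curved arrows, two electron pairs shift round the ring: the pair of C4-C5 moves in between C1 and C5, and the double-bond pair of C1 and C9 moves in between C9 and C4. Neither side carries a formal charge, and every atom of the reactant is still there in the product, so the two structures are isomers. C5 is a stereocentre as drawn, with four different groups on it; in the product it has three neighbours and the stereocentre is gone. Across C1-C5 the product is drawn with the cyano group on the same side as the trimethylsilylmethyl group. No bond at silicon and no bond of the cyano group is among those that change. What remains to be asked is the height of the climb from the closed ring to the saddle point.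

Energies are electronic, at B3LYP-D3(BJ)/def2-SVP; the barrier is counted from the minimum at the reactant end of the path; each number in a solvent rests on single points at the gas-phase geometries and is set against the gas phase; 0.5 kcal/mol or less counts as about the same. The calculation finds a barrier of 16.8 kcal/mol in the gas phase for this ring opening. The conductor-like model raises the barrier by 0.5 kcal/mol in acetonitrile and raises it by 0.3 kcal/mol in toluene: both count as about the same as in the gas phase. SMD raises the barrier by 0.9 kcal/mol in acetonitrile and raises it by 0.7 kcal/mol in toluene. The conductor-like model and SMD lie within 0.5 kcal/mol of each other in the barrier, for each solvent. C4 stays bonded to its oxygen on both sides of the step. The charges are IAO charges. The labelled atoms are C1, C9, C4 and C5, the carbons of the ring as drawn, and at them C4-C5 breaks, C4-C9 and C1-C5 rise to double bonds, and C9-C1 drops to a single bond. Signs aside, the labelled atoms bear 0.22 e more charge at the transition state than at the reactant end of the path. Of every 100 steps computed alike whose labelled atoms bear over 0.10 e more charge, signs aside, at the transition state, acetonitrile in the conductor-like model lowers the barrier in 64, leaves it about the same in 20 and raises it in 16: this step is one of the 20 with about the same barrier; in SMD acetonitrile raises this step's barrier.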